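`Clc1ccc([N:6]=[N+:9]=[N-:7])cc1.FC(F)(F)OC[C:1]#[CH:3]`

Both reactions share one azide, `[N-:7]=[N+:9]=[N:6]c1ccc(Cl)cc1`, in which N6 carries the chlorophenyl ring, N9 stands in the middle of the nitrogen chain and N7 is its terminal atom. Both also share the skeleton of the other partner: a terminal alkyne whose internal carbon C1 bears a methylene carbon and whose terminal carbon C3 bears hydrogen. The reaction as drawn for the trifluoromethoxy member is `Clc1ccc([N:6]=[N+:9]=[N-:7])cc1.FC(F)(F)OC[C:1]#[CH:3]>>FC(F)(F)OC[c:1]1[n:6](-c2ccc(Cl)cc2)[n:9][n:7][cH:3]1`, and the one for the trifluoromethyl member is `Clc1ccc([N:6]=[N+:9]=[N-:7])cc1.FC(F)(F)C[C:1]#[CH:3]>>FC(F)(F)C[c:1]1[n:6](-c2ccc(Cl)cc2)[n:9][n:7][cH:3]1`. Two bonds form in each, N6-C1 and N7-C3. Each product contains a five-membered ring of three nitrogen atoms and two carbon atoms: `FC(F)(F)OC[c:1]1[cH:3][n:7][n:9][n:6]1-c1ccc(Cl)cc1` and `FC(F)(F)C[c:1]1[cH:3][n:7][n:9][n:6]1-c1ccc(Cl)cc1`. In both, the chlorophenyl ring stays on N6, the methylene carbon stays on C1, and C3 keeps its hydrogen.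

The one change lies in the group on the methylene carbon. The alkyne `[CH:3]#[C:1]COC(F)(F)F` has the trifluoromethoxy group there, attached through its oxygen atom, and the alkyne `[CH:3]#[C:1]CC(F)(F)F` has the trifluoromethyl group, attached through its carbon atom. Neither group stands on an atom that gains a bond. Each stands on the atom next to C1, which gains the bond to N6. What does this exchange do to the barrier? What becomes of the N6-C1 distance, and of the N7-C3 distance at the other alkyne carbon? Where does each reaction end?

The energies need a common footing: the level is ωB97M-V/def2-TZVP//B3LYP-D3(BJ)/def2-SVP in the gas phase, the energies are given in electronic energy and a barrier is counted from the separated molecules, unless something else is named. For the exchange of the one group for the other, the calculation finds that from the trifluoromethoxy member to the trifluoromethyl member the barrier in electronic energy above the separated molecules at ωB97M-V/def2-TZVP//B3LYP-D3(BJ)/def2-SVP in the gas phase goes up by 1.3 kcal/mol, from 18.1 kcal/mol to 19.4 kcal/mol.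

The transition states come next, and for them the bond orders are of Wiberg's kind, in the IAO basis, at B3LYP-D3(BJ)/def2-SVP. The transition state is early in both members. The methylene carbon is bonded to C1. The bond to ask about next is N6-C1, and beside it N7-C3. How long is each in the optimised structures? N6-C1 at the transition state of the trifluoromethoxy member, 2.27 Å, is longer than N7-C3, 2.06 Å, and N6-C1 at the transition state of the trifluoromethyl member, 2.25 Å, is longer than N7-C3, 2.09 Å. Placed beside each other, how do the two transition states stand in these distances and in the share of change that each bond has made? The two members are about the same in the N6-C1 distance, the N7-C3 distance, the share of its change in bond order that N6-C1 has made and the share of its change in bond order that N7-C3 has made, all at the transition state.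

What remains is where each reaction ends. The reaction energy in electronic energy between the separate, relaxed molecules of the two sides at ωB97M-V/def2-TZVP//B3LYP-D3(BJ)/def2-SVP in the gas phase for the trifluoromethyl member, -71.6 kcal/mol, is higher than that for the trifluoromethoxy member, -73.8 kcal/mol.

A second pair of barriers can be placed beside the first, from the method used for the geometries. The barrier in electronic energy above the separated molecules at B3LYP-D3(BJ)/def2-SVP in the gas phase for the trifluoromethoxy member, 11.5 kcal/mol, is lower than that for the trifluoromethyl member, 13.5 kcal/mol.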